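In which ring of atoms do the bonds change? It is the one ring drawn on the left of this reaction: `C=[C:5]1N=[CH:9][O:1][C:3]1=O>>O=[C:3]=[O:1].C=[C:5]1N=[CH:9]1`.

This step is classed by the bonds that change in it: a carbon-carbon bond forms, a carbon-carbon bond breaks, a carbon-oxygen bond breaks and a carbon-oxygen single bond becomes a double bond; the other members are steps that start from one molecule, taken from two public data sets and computed anew, that share this pattern. For the class it counts which bonds change and which of them share an atom, nothing else in the molecule; no member has more than 10 non-hydrogen atoms.

What is the reactant? It is one molecule built on a five-membered ring of C5, a nitrogen, C9, O1 and C3. That ring is a cyclic ester: C3 carries a carbonyl oxygen outside the ring and a single bond to O1. C5 carries an exocyclic methylene group and is bonded to the ring nitrogen. C9 carries one hydrogen and a double bond to the same nitrogen. O1 bears only C3 and C9.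

Which bonds change? C3-C5 breaks and C9-O1 breaks. C5-C9 forms, between two atoms that are both bonded to the ring nitrogen. C3-O1 rises to a double bond. At the saddle point, C3, O1, C9 and C5 stand in a ring of four atoms.

What is new in the products? There are two molecules. C3 now stands in carbon dioxide, with double bonds to O1 and to its carbonyl oxygen. The new bond C5-C9 closes a three-membered ring with the nitrogen, where C5 bears the methylene group and C9 bears its hydrogen and the double bond to nitrogen.

B3LYP-D3(BJ)/def2-SVP, gas phase, for energies, geometries and harmonic frequencies alike; in this class one molecule passes through the saddle point, and both barriers count from the minimum at the reactant end of the path. No vibration is ever at rest; what all of them keep at absolute zero is the zero-point energy, and its change enters the barrier. This step's barrier goes from 93.6 kcal/mol in electronic energy to 88.9 kcal/mol with zero-point energy: by -4.7 kcal/mol. -3.2 kcal/mol is the median correction over 101 of the class's steps, and -4.4 kcal/mol to -2.2 kcal/mol holds four in five of them; the step told here lies under that range. Taking 3.2 kcal/mol off the electronic barrier of each of these steps gave the one with zero-point energy to within 1.2 kcal/mol in at least four cases in five: the margin to keep. Here: 90.4 kcal/mol with the median correction, 88.9 kcal/mol by the calculation: 1.5 kcal/mol apart, outside the margin.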